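`F[C@H:5]1[CH:2]=[CH:6][O:9]1>>F/[CH:5]=[CH:2]\[CH:6]=[O:9]`

`C[Si](C)(C)[C@H:5]1[CH:2]=[CH:6][O:9]1>>C[Si](C)(C)/[CH:5]=[CH:2]\[CH:6]=[O:9]`

Each of the two reactions drawn here, read from left to right, is a four-electron ring opening of a 2H-oxete.

The same four-membered ring, of one oxygen and three carbons, stands at the start of the fluoro member and of the trimethylsilyl member. In that ring O9 is bonded to C5 and C6, and C2 and C6 share the double bond, which leaves C5 as the saturated ring carbon, bearing one hydrogen and the substituent. In both reactions O9-C5 breaks and no new bond forms between atoms that were apart. C6-C2 drops to a single bond, C2-C5 rises to a double bond and O9-C6 rises to a double bond. The one group that is changed is the substituent on C5: fluorine in the fluoro member, the trimethylsilyl group, attached through silicon, in the trimethylsilyl member. It sits directly on the carbon at which O9-C5 breaks. Each product is an open-chain unsaturated aldehyde with C6 as its carbonyl carbon, and the substituent on C5 is drawn cis to C6 across the C2-C5 double bond.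

Both levels use one set of geometries, optimised at B3LYP-D3(BJ)/def2-SVP; the barriers are given in electronic energy, in the gas phase; both members' barriers are counted from the reactant at its lowest located minimum; at 1.0 kcal/mol or less a gap counts as too close to call.

For the fluoro member the barrier at B3LYP/def2-SVP is 30.2 kcal/mol, for the trimethylsilyl member it is 24.8 kcal/mol: the two lie 5.4 kcal/mol apart, and the trimethylsilyl member has the lower barrier.

At B3LYP-D3(BJ)/def2-SVP the barrier is 29.7 kcal/mol for the fluoro member and 23.8 kcal/mol for the trimethylsilyl member; between the two lies a gap of 5.9 kcal/mol, the trimethylsilyl member being the lower.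

Set against B3LYP/def2-SVP, B3LYP-D3(BJ)/def2-SVP moves the fluoro member's barrier by -0.5 kcal/mol and the trimethylsilyl member's by -1.0 kcal/mol; with its sign, as the trimethylsilyl member's barrier less the fluoro member's, the gap reads -5.4 kcal/mol and then -5.9 kcal/mol: a move of 0.5 kcal/mol.

Across 368 counted pairs of 264 reactions in this class, barriers move by 0.5 kcal/mol in the median, gaps by 0.2 kcal/mol, each taken without its sign; in eight of ten pairs the gap moves by 0.4 kcal/mol at most; counted over the 294 pairs whose gap is called at B3LYP/def2-SVP: the same order at B3LYP-D3(BJ)/def2-SVP in 290, the other order in none, too close to call in 4; this pair is one of those counted.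

With a further pair of the class in view, the gap at B3LYP-D3(BJ)/def2-SVP is usually found within 0.4 kcal/mol of the gap at B3LYP/def2-SVP; a single barrier is another matter: its median move, 0.5 kcal/mol, is at least twice the gap's, 0.2 kcal/mol; the 0.4 kcal/mol comes from the spread of the gaps' moves and says nothing of the error of either level.

With 0.5 kcal/mol, the move of this pair's gap lies beyond the allowance of 0.4 kcal/mol; and the order stands: the lower barrier is the trimethylsilyl member's at B3LYP/def2-SVP and at B3LYP-D3(BJ)/def2-SVP.

How often such an estimate holds was counted on some computed cases of the class; for further cases it may hold less often.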